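I begin with what the forecaster could see. It could see the structures, the bonds that change, the level and the medium. It could see no number from the calculation, and neither a barrier nor a length was open to it. So I start where it started, with the drawing.

`CCc1cc[c:1]([O:8]/[CH:7]=[N:2]/C)nc1>>CCc1cc[c:1]([N:2](C)[CH:7]=[O:8])nc1`

The step drawn here, read from left to right, is a Chapman rearrangement.

I read the left side atom by atom. C1 is a carbon of a pyridine ring, and it stands right next to the ring nitrogen. C1 carries O8. O8 is bonded to C7, and C7 is joined by a double bond to N2, which bears a methyl group. Now the right side. C1 carries N2, N2 keeps its methyl group, and C7 links N2 to O8. So C1-N2 forms and C1-O8 breaks. O8-C7 rises to a double bond, and C7-N2 drops to a single bond. That much is plain from the drawing.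

Next I follow the forecaster. It reasoned that N2 would attack C1 as the nucleophile, with O8 as the leaving group. It argued that the ring nitrogen next to C1 should take up negative charge through the ring and ease that attack. The forecaster thought the geometry would be poor all the same. C1 would have to become roughly tetrahedral with both partial bonds stretched. The forecaster concluded that the poor geometry would count against the help from the ring nitrogen. Both partial bonds should be stretched at the transition state. It expected C1-N2 to be a little longer than C1-O8. The transition state should sit roughly midway between the two ends.

Now I open the calculation, and I take the energies. What follows is free energy (harmonic, 1 atm) at ωB97M-V/def2-TZVP on geometries from B3LYP-D3(BJ)/def2-SVP in the gas phase, with each barrier counted from the reactant at its lowest located minimum, wherever nothing else is named. Between the two ends of the step stands a reaction energy of -21.0 kcal/mol at ωB97M-V/def2-TZVP//B3LYP-D3(BJ)/def2-SVP in the gas phase, in free energy (harmonic, 1 atm), between the reactant and the product, each at its lowest located minimum. Then I ask how high the saddle point stands. Over five levels, the barrier in free energy (harmonic, 1 atm) above the reactant at its lowest located minimum in the gas phase, always with the saddle point and the minima on both sides as optimised at B3LYP-D3(BJ)/def2-SVP, comes to 39.3 kcal/mol at B3LYP-D3(BJ)/def2-SVP, 42.4 kcal/mol at M06-2X/def2-TZVP, 37.6 kcal/mol at PBE0-D3(BJ)/def2-TZVP, 39.4 kcal/mol at ωB97X-D/6-311+G(d,p) and 39.2 kcal/mol at ωB97M-V/def2-TZVP. The blind forecast of 36.0 kcal/mol for the barrier in free energy (harmonic, 1 atm) above the reactant at its lowest located minimum at ωB97M-V/def2-TZVP//B3LYP-D3(BJ)/def2-SVP in the gas phase lies 3.2 kcal/mol under the calculated value.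

Next I take the geometry, starting with the bond that breaks. The path opens with C1-O8 at 1.38 Å at the reactant end of the path. Then comes C1-O8 at 1.75 Å at the transition state. The forecast of 1.88 Å for C1-O8 is 0.13 Å longer than the calculated value and counts as a hit.

I turn to the bond that forms. The optimised structure has C1-N2 at 1.86 Å. The forecast of 1.95 Å for C1-N2 is 0.09 Å longer than the calculated value and counts as a hit. Then comes C1-N2 at 1.42 Å at the product end of the path.

What motion crosses the saddle point? The structure has a single imaginary frequency of 576i cm-1. Of the stretching of the two forming and breaking bonds in the imaginary mode, C1-O8 makes up 59%. Of the stretching of the two forming and breaking bonds in the imaginary mode, C1-N2 makes up 41%. Along the path the bonds change in one stage.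

Lengths alone leave me short of the electrons, so I go on to those. The bond orders are of Wiberg's kind, in the IAO basis and the charges are IAO charges, at B3LYP-D3(BJ)/def2-SVP. O8 carries -0.32 e on O8 at the reactant end of the path and then -0.39 e on O8 at the transition state. N2 carries -0.32 e on N2 at the reactant end of the path and then -0.24 e on N2 at the transition state. C1 carries 0.32 e on C1 at the reactant end of the path and then 0.34 e on C1 at the transition state.

Last come the bond orders. The calculation has a C1-N2 bond order of 0.47 and a C1-O8 bond order of 0.52. Beside them stand an O8-C7 bond order of 1.32 and a C7-N2 bond order of 1.60.

How far have the two bonds come? C1-N2 has covered 44% of the way to its product bond order. C1-O8 has covered 46% of the way to its product bond order. The two forming and breaking bonds have made 45% of their change in bond order on average. C1-O8 and C1-N2 are about equally far along at the transition state. The blind forecast that the transition state would be central holds: the saddle point is central.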